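The five-membered ring of `FC(F)(F)[C:9]1=[C:7](c2ccccc2)[O:3][C:10](=[O:8])[C:4]1=[O:5]` holds O3, C10, C4, C9 and C7. C10 bears O8 and sits between the ring oxygen O3 and C4, which bears O5. The trifluoromethyl group stands on C9, next to C4, and the phenyl group stands on C7, next to O3. The step as drawn is `FC(F)(F)[C:9]1=[C:7](c2ccccc2)[O:3][C:10](=[O:8])[C:4]1=[O:5]>>[O+:8]#[C-:10].FC(F)(F)[C:9]([C:7](c1ccccc1)=[O:3])=[C:4]=[O:5]`. As drawn, from left to right, this step is a loss of carbon monoxide from a furan-2,3-dione to an alpha-oxoketene.

Two bonds break, O3-C10 and C10-C4, and C10 leaves with O8. In the remaining chain, O3-C7 rises to a double bond, C4-C9 rises to a double bond, and C9-C7 drops to a single bond, while in the departing carbon monoxide C10-O8 rises to a triple bond.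

The forecaster reasoned that the weaker O3-C10 bond should stretch ahead of C10-C4 with help from the lone pairs on O3. The phenyl group on C7 should stabilize the developing carbonyl. The trifluoromethyl group on C9 was thought to lower the barrier slightly by weakening the ring. The forecaster inferred a barrier that heating should overcome. For the overall energy, the forecaster argued that opening the ring and relieving repulsion between the adjacent carbonyls should favour the products. The forecaster also reasoned that trading two sigma bonds for added pi bonding should be costly. The forecaster concluded that the step should be uphill in electronic energy.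

Unless something else is named, an energy here is an electronic energy at ωB97M-V/def2-TZVP on geometries from B3LYP-D3(BJ)/def2-SVP in the gas phase, and a barrier is counted from the reactant at its lowest located minimum. Crossing the saddle point takes a 29.7 kcal/mol barrier in electronic energy above the reactant at its lowest located minimum at ωB97M-V/def2-TZVP//B3LYP-D3(BJ)/def2-SVP in the gas phase. The blind forecast of 35.0 kcal/mol for the barrier in electronic energy above the reactant at its lowest located minimum at ωB97M-V/def2-TZVP//B3LYP-D3(BJ)/def2-SVP in the gas phase was 5.3 kcal/mol too high.

With zero-point energy the climb comes out as a 26.7 kcal/mol barrier in electronic energy with zero-point energy above the reactant at its lowest located minimum at ωB97M-V/def2-TZVP//B3LYP-D3(BJ)/def2-SVP in the gas phase. The enthalpy of activation is the difference in enthalpy between the saddle point and the reactant at constant pressure. In enthalpy the calculation has a 27.5 kcal/mol barrier in enthalpy above the reactant at its lowest located minimum at ωB97M-V/def2-TZVP//B3LYP-D3(BJ)/def2-SVP in the gas phase. In free energy the harmonic treatment yields a 25.4 kcal/mol barrier in free energy (harmonic, 1 atm) above the reactant at its lowest located minimum at ωB97M-V/def2-TZVP//B3LYP-D3(BJ)/def2-SVP in the gas phase. The treatment of low modes after Grimme yields a 25.9 kcal/mol barrier in free energy (low modes after Grimme, 1 atm) above the reactant at its lowest located minimum at ωB97M-V/def2-TZVP//B3LYP-D3(BJ)/def2-SVP in the gas phase. The other standard state comes next: the harmonic treatment has a 25.4 kcal/mol barrier in free energy (harmonic, 1 M) above the reactant at its lowest located minimum at ωB97M-V/def2-TZVP//B3LYP-D3(BJ)/def2-SVP in the gas phase, and the treatment after Grimme has a 25.9 kcal/mol barrier in free energy (low modes after Grimme, 1 M) above the reactant at its lowest located minimum at ωB97M-V/def2-TZVP//B3LYP-D3(BJ)/def2-SVP in the gas phase.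

The same structures can also be taken to other levels. Keeping the structures of the saddle point and of the minima on both sides as B3LYP-D3(BJ)/def2-SVP gave them, the barrier in electronic energy above the reactant at its lowest located minimum in the gas phase is 32.1 kcal/mol at B3LYP-D3(BJ)/def2-SVP, 28.3 kcal/mol at B3LYP-D3(BJ)/def2-TZVP, 31.6 kcal/mol at ωB97X-D/6-311+G(d,p) and 29.7 kcal/mol at ωB97M-V/def2-TZVP. Set against the geometry's own level, going from B3LYP-D3(BJ)/def2-SVP to B3LYP-D3(BJ)/def2-TZVP//B3LYP-D3(BJ)/def2-SVP, in electronic energy in the gas phase, lowers the barrier, counted from the reactant at its lowest located minimum, by 3.8 kcal/mol. In the same comparison, going from B3LYP-D3(BJ)/def2-SVP to ωB97X-D/6-311+G(d,p)//B3LYP-D3(BJ)/def2-SVP, in electronic energy in the gas phase, moves the barrier, counted from the reactant at its lowest located minimum, by 0.5 kcal/mol, which counts as about the same.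

The path ends with a 13.1 kcal/mol reaction energy in electronic energy between the minima at the two ends of the path at ωB97M-V/def2-TZVP//B3LYP-D3(BJ)/def2-SVP in the gas phase. The path also carries a 21.2 kcal/mol reaction energy in electronic energy between the minima at the two ends of the path at B3LYP-D3(BJ)/def2-SVP in the gas phase. The separated products come to a 14.3 kcal/mol reaction energy in electronic energy between the separate, relaxed molecules of the two sides at ωB97M-V/def2-TZVP//B3LYP-D3(BJ)/def2-SVP in the gas phase. The blind forecast of 6.0 kcal/mol for the reaction energy in electronic energy between the separate, relaxed molecules of the two sides at ωB97M-V/def2-TZVP//B3LYP-D3(BJ)/def2-SVP in the gas phase was 8.3 kcal/mol too low.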